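`C[Si](C)(C)[N:7]=[N+:5]=[N-:3].NC(=O)[CH:2]=[CH2:9]>>C[Si](C)(C)[N:7]1[N:5]=[N:3][C@@H:2](C(N)=O)[CH2:9]1`

`C[N:7]=[N+:5]=[N-:3].NC(=O)[CH:2]=[CH2:9]>>C[N:7]1[N:5]=[N:3][C@H:2](C(N)=O)[CH2:9]1`

Read from left to right, both reactions drawn here are of one class: each is a 1,3-dipolar cycloaddition of an azide to an alkene.

One change separates the two drawings: the group on N7 is trimethylsilyl in the trimethylsilyl member and methyl in the methyl member. In the trimethylsilyl member, N7 carries a silicon atom with three methyl groups; in the methyl member, it carries a single methyl carbon. The azide itself is a chain of three nitrogens, N7, N5 and N3, with a formal plus charge drawn on N5 and a formal minus charge on N3. The partner in both members is acrylamide: a terminal methylene carbon, C9, double-bonded to C2, and C2 carries the carboxamide group. Two bonds form, N7-C9 and N3-C2, one at each end of the azide chain. No bond breaks as drawn: N7-N5 drops to a single bond, and C9-C2 drops to a single bond. The changed group sits directly on N7, an atom that takes on a new bond. Each member's product is a triazoline, a five-membered ring of N7, N5, N3, C2 and C9 with no formal charges. The ring has a double bond between N5 and N3, the changed group stays on N7, and the carboxamide group stays on C2.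

The kind of energy and the level stay the same throughout: electronic energy, at B3LYP-D3(BJ)/def2-SVP; a gap is called only where it is larger than 1.0 kcal/mol; both media use one set of geometries, optimised in the gas phase; either member's barrier starts from the separated molecules.

In the gas phase the barrier is 11.0 kcal/mol for the trimethylsilyl member and 9.0 kcal/mol for the methyl member; the gap is 2.0 kcal/mol, and the lower barrier is the methyl member's.

For the trimethylsilyl member the barrier in a conductor-like polarizable continuum model of acetonitrile is 14.3 kcal/mol, for the methyl member it is 11.6 kcal/mol: the methyl member has the lower barrier, by 2.7 kcal/mol.

From the gas phase to the conductor-like model of acetonitrile the trimethylsilyl member's barrier moves by +3.3 kcal/mol and the methyl member's by +2.6 kcal/mol; the methyl member's barrier less the trimethylsilyl member's makes a gap of -2.0 kcal/mol before the change and of -2.7 kcal/mol after, a move of 0.7 kcal/mol.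

Over 490 counted pairs, made of 505 reactions of this class, a barrier's move has a median size of 1.4 kcal/mol, a gap's move one of 0.5 kcal/mol, and eight of ten gaps move by no more than 1.1 kcal/mol; 278 of the pairs have a gap that is called in the gas phase: in the conductor-like model of acetonitrile the order is kept in 228 of these, turned round in none and too close to call in 50; this pair is among those counted.

When a further pair of the class is taken up, what the gap is in the gas phase serves as the estimate in the conductor-like model of acetonitrile, and eight of ten stay within 1.1 kcal/mol of that; a barrier by itself moves by 1.4 kcal/mol in the median, at least twice as far as a gap (0.5 kcal/mol); how true the continuum model is lies outside these numbers.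

This pair's own move of the gap, 0.7 kcal/mol, lies within the 1.1 kcal/mol that covers eight cases of ten; the pair's order holds: the methyl member has the lower barrier in the gas phase and in the conductor-like model of acetonitrile.

How often such an estimate holds was counted on some computed cases of the class; for further cases it may hold less often.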